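`O=[N+]([O-])/[CH:9]=[CH:8]/[O:2][CH2:3][C:5]#[CH:4]`

Six atoms form the ring in which the bonds change: C9, C8, O2, C3, C5 and C4. The reaction as drawn is `O=[N+]([O-])/[CH:9]=[CH:8]/[O:2][CH2:3][C:5]#[CH:4]>>O=[N+]([O-])[C@@H:9]([CH:4]=[C:5]=[CH2:3])[CH:8]=[O:2]`. As drawn, from left to right, this step is a propargyl Claisen-type [3,3]-sigmatropic rearrangement to an allene.

On the left these six atoms are an open chain. C9 carries the nitro group and is doubly bonded to C8. C8 is joined through O2 to the methylene carbon C3, and C3 is joined to C5, which is triply bonded to the terminal carbon C4. The two atoms at the ends of the chain, C9 and C4, are not bonded on this side. On the right C9 is a stereocentre that holds the nitro group, the aldehyde carbon C8 and the allene carbon C4, and the allene runs from C4 through C5 to the methylene end C3. O2 is now the oxygen of the aldehyde group and has lost its link to C3. The nitro group keeps its place on C9 on both sides of the arrow, with the same formal plus on nitrogen and minus on one oxygen.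

Setting the two sides side by side, C9-C4 forms and O2-C3 breaks. C8-O2 rises to a double bond, and C3-C5 rises to a double bond. C9-C8 drops to a single bond. The triple bond C5-C4 becomes a double bond. No atom leaves or enters: both sides hold the same atoms, and all of this happens within one molecule.

What follows is electronic energy at B3LYP-D3(BJ)/def2-SVP in the gas phase wherever nothing else is named, with each barrier counted from the minimum at the reactant end of the path. For the bonds, by bond order is meant the Wiberg bond order in the IAO basis. The path runs in one stage.

Where does the transition state lie on the way from the chain to the allene? The transition state lies at 40% of the stretch of the path in which the bonds change. The bonds to look at there are C9-C4 and O2-C3: 40% into the stretch of the path in which the bonds change, the electronic energy at B3LYP-D3(BJ)/def2-SVP in the gas phase stands at 29.6 kcal/mol above the minimum at the reactant end of the path; C9-C4 is 2.20 Å long (bond order 0.31), O2-C3 is 1.84 Å long (0.48).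

How high is the climb to that point? The calculation finds a barrier in electronic energy above the minimum at the reactant end of the path at B3LYP-D3(BJ)/def2-SVP in the gas phase that comes to 29.6 kcal/mol. Beside it stands a barrier in electronic energy above the minimum at the reactant end of the path at ωB97M-V/def2-TZVP//B3LYP-D3(BJ)/def2-SVP in the gas phase that comes to 33.9 kcal/mol.

How far have C9-C4 and O2-C3 come at the transition state, taken as a pair? The two forming and breaking bonds have made 39% of their change in bond order at the transition state, on average: by that measure (under 40% early, over 60% late) it is early; where it lies on the way, in per cent of the stretch, is another measure.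

What do C9-C4 and O2-C3 show beyond the transition state? 95% into the stretch of the path in which the bonds change, the electronic energy at B3LYP-D3(BJ)/def2-SVP in the gas phase stands at 0.0 kcal/mol above the minimum at the reactant end of the path; C9-C4 is 1.58 Å long (bond order 0.92), O2-C3 is 2.34 Å long (0.05). At 95% of that stretch the path is not yet at its end: the energy there lies 17.0 kcal/mol above the minimum at the product end of the path. The step comes with a reaction energy of -17.0 kcal/mol in electronic energy between the minima at the two ends of the path at B3LYP-D3(BJ)/def2-SVP in the gas phase.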